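`c1cc(C2CCC2)c[c:2]([N+:7]#[C-:9])c1`

A: Start with the ring as drawn. C2 is a benzene ring carbon, and it carries the isocyano group through N7. N7 bears the formal plus charge, and the terminal C9 bears the formal minus charge. A cyclobutyl group, a ring of four carbons, stands meta to C2.

B: And which bonds have to change?

A: Here is the step: `c1cc(C2CCC2)c[c:2]([N+:7]#[C-:9])c1>>c1cc(C2CCC2)c[c:2]([C:9]#[N:7])c1`. C2-C9 forms and C2-N7 breaks. N7 and C9 stay joined to each other, and the cyclobutyl group stands on the same ring carbon on both sides. The product carries no formal charges.

A: As drawn, from left to right, this step is a rearrangement of an isocyanide to a nitrile.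

B: Where was the saddle point located?

A: The saddle point and the minima on both sides were optimised at B3LYP-D3(BJ)/def2-SVP in gas phase. Every other level here is a single point on those geometries.

B: Then three things are open. How high is the barrier at the geometry's own level? What do the other levels give? And how far does each of them stand from the geometry's own level?

A: We need the convention for the energies. Energies are given in electronic energy at B3LYP-D3(BJ)/def2-SVP in the gas phase, unless something else is named, and a barrier is counted from the reactant at its lowest located minimum. For this step, the calculation finds a barrier of 42.1 kcal/mol in electronic energy above the reactant at its lowest located minimum at B3LYP-D3(BJ)/def2-SVP in the gas phase.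

B: And the other three levels, taken by name?

A: A single point on those geometries gives a barrier of 41.9 kcal/mol in electronic energy above the reactant at its lowest located minimum at B3LYP/def2-SVP//B3LYP-D3(BJ)/def2-SVP in the gas phase. Next comes a barrier of 41.2 kcal/mol in electronic energy above the reactant at its lowest located minimum at PBE0-D3(BJ)/def2-SVP//B3LYP-D3(BJ)/def2-SVP in the gas phase. The third single point gives a barrier of 42.1 kcal/mol in electronic energy above the reactant at its lowest located minimum at ωB97X-D/def2-SVP//B3LYP-D3(BJ)/def2-SVP in the gas phase.

B: What about the two ends of the step, the isocyanide and the nitrile?

A: For those two molecules, the computed result is a -19.2 kcal/mol reaction energy in electronic energy between the separate, relaxed molecules of the two sides at B3LYP-D3(BJ)/def2-SVP in the gas phase. Beside it stands a -19.4 kcal/mol reaction energy in electronic energy between the separate, relaxed molecules of the two sides at B3LYP/def2-SVP//B3LYP-D3(BJ)/def2-SVP in the gas phase. Then comes a -19.8 kcal/mol reaction energy in electronic energy between the separate, relaxed molecules of the two sides at PBE0-D3(BJ)/def2-SVP//B3LYP-D3(BJ)/def2-SVP in the gas phase. The remaining single point yields a -18.8 kcal/mol reaction energy in electronic energy between the separate, relaxed molecules of the two sides at ωB97X-D/def2-SVP//B3LYP-D3(BJ)/def2-SVP in the gas phase.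

B: Back to the saddle point. What is the shift for the first of the three levels?

A: In electronic energy in the gas phase, the change from B3LYP-D3(BJ)/def2-SVP to B3LYP/def2-SVP//B3LYP-D3(BJ)/def2-SVP moves the barrier, counted from the reactant at its lowest located minimum, by 0.3 kcal/mol, which counts as about the same.

B: And for the second?

A: In electronic energy in the gas phase, the change from B3LYP-D3(BJ)/def2-SVP to PBE0-D3(BJ)/def2-SVP//B3LYP-D3(BJ)/def2-SVP moves the barrier, counted from the reactant at its lowest located minimum, by 0.9 kcal/mol, which counts as about the same.

B: And for the third?

A: In electronic energy in the gas phase, the change from B3LYP-D3(BJ)/def2-SVP to ωB97X-D/def2-SVP//B3LYP-D3(BJ)/def2-SVP moves the barrier, counted from the reactant at its lowest located minimum, by 0.0 kcal/mol, which counts as about the same.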